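In the reactant `COc1cccc(C[S@H+:6][SiH2-:9])c1`, S6 bears three groups: H6, Si9 and a methylene carbon that links it to a benzene ring with a methoxy group in the meta position. Si9 holds two hydrogens of its own, and the drawing places a formal positive charge on S6 and a formal negative charge on Si9. The step as a whole is drawn as `COc1cccc(C[S@H+:6][SiH2-:9])c1>>COc1cccc(C[S:6][SiH3:9])c1`. The step drawn here, read from left to right, is a shift of a hydrogen from sulfur to silicon in the Lewis adduct of a silylene with a single thiol molecule, the second half of the insertion into the S-H bond, computed in the gas phase.

Read from the structures, the S6-H6 bond breaks and the Si9-H6 bond forms, and the product carries neither formal charge. S6 and Si9 stay joined, and the methylene group, the ring and the methoxy group are drawn alike on both sides. The open questions follow from this: how long are the two changing bonds at the transition state, how far has each come, and what happens to the charges on the three atoms involved?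

By bond order is meant the Wiberg bond order in the IAO basis, by charge the IAO charge, at B3LYP-D3(BJ)/def2-SVP. The optimised transition state has lengths of 1.66 Å for Si9-H6 and 1.63 Å for S6-H6 at the transition state. Those distances stand beside an S6-H6 distance of 1.36 Å at the reactant end of the path and an Si9-H6 distance of 1.49 Å at the product end of the path.

How far has each bond come? Si9-H6 has covered 57% of the way to its product bond order at the transition state, and S6-H6 has covered 57% of the way to its product bond order. At the transition state, Si9-H6 and S6-H6 are about equally far along, with a synchronicity of 1.00 at the transition state. The saddle point carries an Si9-H6 bond order of 0.53 at the transition state and an S6-H6 bond order of 0.44. What of the link between S6 and Si9, drawn single on both sides? In the calculation it has an Si9-S6 bond order of 0.77. This is a central transition state, and along the path the bonds change in one stage.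

Where does the charge go as H6 moves between its two partners? The path opens with Si9 with a charge of -0.06 e at the reactant end of the path and S6 with a charge of 0.21 e. The saddle point holds Si9 with a charge of 0.18 e at the transition state and S6 with a charge of -0.04 e. The migrating atom itself appears as H6 with a charge of 0.09 e at the reactant end of the path and as H6 with a charge of 0.06 e at the transition state.

How high is the climb to this point, and where does the step end? Unless the sentence names something else, read every energy as electronic energy at ωB97M-V/def2-TZVP on geometries from B3LYP-D3(BJ)/def2-SVP in the gas phase and every barrier as measured from the reactant at its lowest located minimum. The calculation gives a 19.1 kcal/mol barrier above the reactant at its lowest located minimum, in electronic energy at ωB97M-V/def2-TZVP//B3LYP-D3(BJ)/def2-SVP in the gas phase. The step closes with a -46.1 kcal/mol reaction energy between the reactant and the product, each at its lowest located minimum, in electronic energy at ωB97M-V/def2-TZVP//B3LYP-D3(BJ)/def2-SVP in the gas phase.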